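`C[C@H:2]1[CH:6]=[C:9](C=O)[CH2:7][C:8](=O)[O:4]1`

Two bonds have to break, C7-C8 and C2-O4, in the step drawn as `C[C@H:2]1[CH:6]=[C:9](C=O)[CH2:7][C:8](=O)[O:4]1>>C/[CH:2]=[CH:6]/[C:9](C=O)=[CH2:7].O=[C:8]=[O:4]`. As drawn, from left to right, this step is a retro-hetero-Diels-Alder loss of carbon dioxide from a 3,6-dihydro-2-pyranone to a diene.

The reactant `C[C@H:2]1[CH:6]=[C:9](C=O)[CH2:7][C:8](=O)[O:4]1` is a ring of six atoms with one oxygen in it. C2 is a stereocentre that carries the methyl group and is joined to the ring oxygen O4. C8 carries the carbonyl oxygen and stands between O4 and C7. C7 is a methylene carbon joined to C8 and C9, and C9 carries the formyl group and is double-bonded to C6. With C7-C8 and C2-O4 gone, C8 and O4 leave with the carbonyl oxygen as carbon dioxide, `O=[C:8]=[O:4]`. The remaining atoms make up the diene `[CH2:7]=[C:9](C=O)/[CH:6]=[CH:2]/C`, with C2 and C7 as its two ends, the methyl group still on C2 and the formyl group still on C9. In the drawing, C7-C9 rises to a double bond, C6-C2 rises to a double bond, C9-C6 drops to a single bond, and O4-C8 rises to a double bond.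

The path can be told through its energy and through the lengths and orders of C7-C8 and C2-O4. Unless something else is named, an energy here is an electronic energy at B3LYP-D3(BJ)/def2-SVP in the gas phase, and a barrier is counted from the minimum at the reactant end of the path. The bond orders are of Wiberg's kind, in the IAO basis and the charges are IAO charges.

The atoms to look at on the climb are C2 with O4, and C7 with C8. 23% into the stretch of the path in which the bonds change, the electronic energy at B3LYP-D3(BJ)/def2-SVP in the gas phase stands at 26.0 kcal/mol above the minimum at the reactant end of the path; C7-C8 is 1.55 Å long (bond order 0.90), C2-O4 is 1.87 Å long (0.66).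

Do C7-C8 and C2-O4 change together, or one after the other? Along the path C2-O4 changes before C7-C8. In numbers, C2-O4 is half changed at 40% of the stretch of the path in which the bonds change, and C7-C8 is half changed at 62% of that stretch. The path has a single stage.

Where on the path does the transition state lie? The transition state comes at 53% of the stretch of the path in which the bonds change. The two breaking bonds have made 53% of their change in bond order at the transition state, on average: by that measure (under 40% early, over 60% late) it is central; where it lies on the way, in per cent of the stretch, is another measure.

How high does it stand? The climb comes out as a barrier of 36.0 kcal/mol in electronic energy above the minimum at the reactant end of the path at B3LYP-D3(BJ)/def2-SVP in the gas phase. Beside it stands a barrier of 42.3 kcal/mol in electronic energy above the minimum at the reactant end of the path at ωB97M-V/def2-TZVP//B3LYP-D3(BJ)/def2-SVP in the gas phase.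

How long are C7-C8 and C2-O4 at the transition state? 53% into the stretch of the path in which the bonds change, the electronic energy at B3LYP-D3(BJ)/def2-SVP in the gas phase stands at 36.0 kcal/mol above the minimum at the reactant end of the path; C7-C8 is 1.75 Å long (bond order 0.64), C2-O4 is 2.20 Å long (0.26).

Which of the two is further on there? At the transition state, C7-C8 is less advanced than C2-O4.

C7-C8 and C2-O4 are worth one more look beyond the transition state. 98% into the stretch of the path in which the bonds change, the electronic energy at B3LYP-D3(BJ)/def2-SVP in the gas phase stands at 16.7 kcal/mol above the minimum at the reactant end of the path; C7-C8 is 2.36 Å long (bond order 0.08), C2-O4 is 2.46 Å long (0.02). The point at 98% of that stretch is not the path's end: its energy stands 18.5 kcal/mol above the minimum at the product end of the path. The calculation gives a reaction energy of -1.8 kcal/mol in electronic energy between the minima at the two ends of the path at B3LYP-D3(BJ)/def2-SVP in the gas phase.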